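Which atoms change their bonds in this step, and what does the calculation give for it?

Look at the left side of the drawing, `CC(C)(C)[C:3](c1cccc(Cl)c1)=[O+:9][BH3-:8]>>CC(C)(C)[C@@H:3](c1cccc(Cl)c1)[O:9][BH2:8]`: C3 carries a tert-butyl group and a meta-chlorophenyl group, and a double bond joins it to O9. As drawn, from left to right, this step is a hydride shift from boron to carbon in the Lewis adduct of a borane and a carbonyl compound.

The carbonyl partner in the reactant is tert-butyl meta-chlorophenyl ketone. Its oxygen, O9, is bound to B8, a boron bearing three hydrogens, one of them named H8. As drawn, O9 carries a formal positive charge and B8 a formal negative charge, and the molecule as a whole is neutral.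

On going to the right side, H8 passes from B8 to C3. The H8-C3 bond is new on the product side, and the B8-H8 bond is gone. C3-O9 drops to a single bond.

The product is an alkoxyborane. Its C3 bears four different groups, namely the tert-butyl group, the meta-chlorophenyl group, the former H8 and O9, and the drawing gives this centre a defined configuration. O9 is bound to C3 and B8 and carries no formal charge. B8 bears two hydrogens and carries no formal charge either.

By reaction energy is meant the difference between the reactant and the product, each at its lowest located minimum; all energies are electronic energies in the gas phase; one set of geometries, optimised at B3LYP-D3(BJ)/def2-SVP, serves both levels. At B3LYP-D3(BJ)/def2-SVP this step's reaction energy is -37.4 kcal/mol; at B3LYP-D3(BJ)/def2-TZVP it is -36.3 kcal/mol, a shift of +1.1 kcal/mol. In this class, with 253 steps counted, the shift has its median at +1.1 kcal/mol; +0.3 kcal/mol to +1.5 kcal/mol holds eight of ten; among those counted, this step lies inside that span. As to a further step of the class, add 1.1 kcal/mol to the value at B3LYP-D3(BJ)/def2-SVP, and the result estimates its reaction energy at B3LYP-D3(BJ)/def2-TZVP, with a margin of 0.8 kcal/mol, that span's farthest reach from its median; the margin tells how well the one level can stand in for the other in this class, not how accurate either is. On this step -37.4 kcal/mol plus 1.1 kcal/mol gives -36.3 kcal/mol, which is the value computed at B3LYP-D3(BJ)/def2-TZVP to the tenth.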